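In `c1cncc(C/[C:9](=[O+:3]/[O-:6])[CH2:8]c2cccnc2)c1>>c1cncc(C/[C:9]([O:3][OH:6])=[CH:8]/c2cccnc2)c1`, H8-O6 forms. In the same step, H8-C8 breaks. Read the two sides with me. On the left, C9 carries a double bond to O3, O3 carries a positive formal charge, and O6 at the end carries a negative one. H8 stands on C8, which also bears a pyridine ring. On the right, the formal charges are gone, the former H8 is bonded to O6, and C8 and C9 are joined by a double bond. So C8-C9 rises to a double bond, and C9-O3 drops to a single bond. As drawn, from left to right, this step is a 1,4-shift of a hydrogen from the syn alkyl group of a carbonyl oxide to its end oxygen.

Now, how high is this step? You have to answer with questions of your own: which kind of energy, counted from where, and computed how? One saddle point carries several correct numbers, so let us walk through them.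

Start with the convention. The level is ωB97M-V/def2-TZVP//B3LYP-D3(BJ)/def2-SVP in the gas phase and the energies are given in electronic energy, unless something else is named; a barrier is counted from the reactant at its lowest located minimum. On that footing, the calculation finds a 19.1 kcal/mol barrier in electronic energy above the reactant at its lowest located minimum at ωB97M-V/def2-TZVP//B3LYP-D3(BJ)/def2-SVP in the gas phase.

What happens when you leave the bare electronic energy? Zero-point energy is the vibrational energy that a molecule retains even in its lowest vibrational state. With that term included, you have a 16.0 kcal/mol barrier in electronic energy with zero-point energy above the reactant at its lowest located minimum at ωB97M-V/def2-TZVP//B3LYP-D3(BJ)/def2-SVP in the gas phase. For the level that produced the geometries, going from electronic energy to electronic energy with zero-point energy at B3LYP-D3(BJ)/def2-SVP in the gas phase lowers the barrier, counted from the reactant at its lowest located minimum, by 3.1 kcal/mol.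

And enthalpy? Here you have a 15.9 kcal/mol barrier in enthalpy above the reactant at its lowest located minimum at ωB97M-V/def2-TZVP//B3LYP-D3(BJ)/def2-SVP in the gas phase. For the level that produced the geometries, going from electronic energy to enthalpy at B3LYP-D3(BJ)/def2-SVP in the gas phase lowers the barrier, counted from the reactant at its lowest located minimum, by 3.2 kcal/mol.

What about free energy? The harmonic treatment gives a 14.4 kcal/mol barrier in free energy (harmonic, 1 atm) above the reactant at its lowest located minimum at ωB97M-V/def2-TZVP//B3LYP-D3(BJ)/def2-SVP in the gas phase. On the geometry side, going from electronic energy to free energy (harmonic, 1 atm) at B3LYP-D3(BJ)/def2-SVP in the gas phase lowers the barrier, counted from the reactant at its lowest located minimum, by 4.7 kcal/mol.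

What if the low modes get a treatment of their own? Then you have a 15.3 kcal/mol barrier in free energy (low modes after Grimme, 1 atm) above the reactant at its lowest located minimum at ωB97M-V/def2-TZVP//B3LYP-D3(BJ)/def2-SVP in the gas phase. On the geometry side, going from electronic energy to free energy (low modes after Grimme, 1 atm) at B3LYP-D3(BJ)/def2-SVP in the gas phase lowers the barrier, counted from the reactant at its lowest located minimum, by 3.8 kcal/mol.

And the standard state? Move to the other one and the harmonic treatment gives a 14.4 kcal/mol barrier in free energy (harmonic, 1 M) above the reactant at its lowest located minimum at ωB97M-V/def2-TZVP//B3LYP-D3(BJ)/def2-SVP in the gas phase. With the low modes treated apart, you have a 15.3 kcal/mol barrier in free energy (low modes after Grimme, 1 M) above the reactant at its lowest located minimum at ωB97M-V/def2-TZVP//B3LYP-D3(BJ)/def2-SVP in the gas phase.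

Now hold the structures still and change the method. Keeping the structures of the saddle point and of the minima on both sides as B3LYP-D3(BJ)/def2-SVP gave them, the barrier in electronic energy above the reactant at its lowest located minimum in the gas phase is 19.7 kcal/mol at B3LYP-D3(BJ)/def2-SVP, 22.5 kcal/mol at B3LYP-D3(BJ)/6-31G(d), 19.7 kcal/mol at M06-2X/def2-TZVP, 20.5 kcal/mol at ωB97X-D/def2-TZVP and 19.1 kcal/mol at ωB97M-V/def2-TZVP. How does each one stand against the level of the geometries? Take them in turn: going from B3LYP-D3(BJ)/def2-SVP to B3LYP-D3(BJ)/6-31G(d)//B3LYP-D3(BJ)/def2-SVP, in electronic energy in the gas phase, raises the barrier, counted from the reactant at its lowest located minimum, by 2.8 kcal/mol. Then, going from B3LYP-D3(BJ)/def2-SVP to M06-2X/def2-TZVP//B3LYP-D3(BJ)/def2-SVP, in electronic energy in the gas phase, moves the barrier, counted from the reactant at its lowest located minimum, by 0.0 kcal/mol, which counts as about the same. And going from B3LYP-D3(BJ)/def2-SVP to ωB97X-D/def2-TZVP//B3LYP-D3(BJ)/def2-SVP, in electronic energy in the gas phase, moves the barrier, counted from the reactant at its lowest located minimum, by 0.8 kcal/mol, which counts as about the same.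

Where does the path lead? It leads to `[OH:6][O:3]/[C:9](=[CH:8]\c1cccnc1)Cc1cccnc1`, with the former H8 bonded to O6. The step shows a reaction energy of -12.4 kcal/mol in electronic energy between the minima at the two ends of the path at B3LYP-D3(BJ)/def2-SVP in the gas phase. The step has a reaction energy of -15.5 kcal/mol in electronic energy between the minima at the two ends of the path at ωB97M-V/def2-TZVP//B3LYP-D3(BJ)/def2-SVP in the gas phase.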